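For the step `CS(=O)(=O)[N:8]=[N+:9]=[N-:1].C1C[CH:2]=[CH:4]O1>>CS(=O)(=O)[N:8]1[N:9]=[N:1][C@@H:2]2CCO[C@H:4]12`, how far has each of the two new bonds come at the transition state, and how high is the barrier to reach it?

The step drawn here, read from left to right, is a 1,3-dipolar cycloaddition of an azide to an alkene. Partner A is `CS(=O)(=O)[N:8]=[N+:9]=[N-:1]`, which bears N1, N8 and N9, and partner B is `[CH:2]1=[CH:4]OCC1`, which bears C2 and C4. In partner A, N8 carries the methylsulfonyl group, N9 is the middle atom of the azide chain and N1 is its open end. In partner B, C4 carries the ring oxygen and C2 carries a ring methylene.

Two bonds must form, N8-C4 and N1-C2. N8-N9 drops to a single bond, and C4-C2 drops to a single bond. The product holds a new five-membered ring of three nitrogens and two carbons, fused to the oxygen ring at the former alkene carbons. The new bond at C4 joins the carbon bearing oxygen to the nitrogen bearing the sulfonyl group, and the new bond at C2 joins the carbon bearing the methylene to the open end of the azide. Two questions come from this drawing. Do the two new bonds grow in one movement, or with a pause between them? Which of them has come further at the saddle point?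

Start with the distances. The optimised structure has 2.31 Å for N8-C4 and 2.06 Å for N1-C2 at the transition state. The finished ring has an N8-C4 distance of 1.48 Å at the product end of the path and an N1-C2 distance of 1.48 Å.

Bond orders give the second measure of progress. The bond orders are of Wiberg's kind, in the IAO basis and the charges are IAO charges, at B3LYP-D3(BJ)/def2-SVP. The bond order of N1-C2 at the transition state, 0.40, is larger than that of N8-C4, 0.23. On the scale of the whole path, N1-C2 has made 41% of its change in bond order at the transition state, and N8-C4 has made 24% of its change in bond order. The two drawn double bonds being given up stand at a bond order of 1.35 for N8-N9 and a bond order of 1.44 for C4-C2.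

Where does this place the saddle point? On average the two forming bonds stand at 33% of their change in bond order, and the transition state is early. As for the sequence, along the path N8-C4 lags behind N1-C2, and along the path the bonds change in one stage.

Which way does charge shift at the alkene carbons on the way there? The calculation has a charge of -0.23 e on C2 at the reactant end of the path and a charge of -0.18 e on C2 at the transition state. For the other carbon it has a charge of 0.04 e on C4 at the reactant end of the path and a charge of 0.10 e on C4 at the transition state.

How high is the climb? For the energies, here the level is ωB97M-V/def2-TZVP//B3LYP-D3(BJ)/def2-SVP in the gas phase, energies are told in electronic energy with zero-point energy and a barrier is measured from the complex of the two partners, save where something else is named. In the calculation the climb comes out as a barrier of 23.5 kcal/mol at ωB97M-V/def2-TZVP//B3LYP-D3(BJ)/def2-SVP in the gas phase, in electronic energy with zero-point energy, above the complex of the two partners.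

What does it take to bend each partner into shape? The electronic distortion energy of partner B at B3LYP-D3(BJ)/def2-SVP in the gas phase, 6.1 kcal/mol, is smaller than that of partner A, 26.5 kcal/mol. Opposite this distortion stands an electronic interaction energy of -25.5 kcal/mol between the two distorted partners at the transition state at B3LYP-D3(BJ)/def2-SVP in the gas phase.

Where does the step end? Computed, it ends at the fused ring with a -20.6 kcal/mol reaction energy at ωB97M-V/def2-TZVP//B3LYP-D3(BJ)/def2-SVP in the gas phase, in electronic energy with zero-point energy, between the minima at the two ends of the path.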